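The bonds to be made and broken, by atom label, can be read straight off the drawing: `Br[C:3]([CH:1]=[C:9]=[O:10])=[O:7].CO[C:8]#[CH:6]>>CO[c:8]1[o:7][c:3](Br)[cH:1][c:9](=[O:10])[cH:6]1`. The step drawn here, read from left to right, is a [4+2] cycloaddition of an alpha-oxoketene with an alkyne to a 4H-pyran-4-one. Two bonds have to be made, O7-C8 and C9-C6, and no pair of bonded atoms comes apart. On the left stands `[O:10]=[C:9]=[CH:1][C:3](=[O:7])Br`, a ketene: C9 is the ketene carbon, double-bonded to O10 and to C1, and C1 is a CH joined to C3, the carbon of an acid bromide, with O7 as its carbonyl oxygen. Beside it stands `[CH:6]#[C:8]OC`, an alkyne with a triple bond between C8 and C6. C8 carries a methoxy group through its oxygen, and C6 is the terminal CH. On the right stands `CO[c:8]1[cH:6][c:9](=[O:10])[cH:1][c:3](Br)[o:7]1`, one six-membered ring with one ring oxygen and a ring ketone. The new O7-C8 bond places the methoxy-bearing carbon in the ring beside that oxygen, and the new C9-C6 bond places the terminal CH beside the ketone carbon. In the product as drawn, O7-C3 drops to a single bond and C1-C9 drops to a single bond. C3-C1 rises to a double bond, and C8-C6 goes from a triple bond to a double bond. Both reaction energies are differences between the separate, relaxed molecules of the two sides, product side less reactant side; throughout this class two molecules become one; energies, geometries and harmonic frequencies alike come from B3LYP-D3(BJ)/def2-SVP, gas phase. The electronic reaction energy of this step, -62.6 kcal/mol, becomes -57.1 kcal/mol with zero-point energy: the correction amounts to +5.5 kcal/mol. The correction is a change in zero-point energy, the energy that every vibration keeps even at absolute zero: one molecule made from two has more vibrations than the two had together. For the 22,029 computed steps of whatever class in which two molecules become one, the largest with 28 non-hydrogen atoms, +4.5 kcal/mol is the median correction, and from +3.4 kcal/mol to +5.6 kcal/mol lie four in five; for a similar step of a class not counted here: add 4.5 kcal/mol to its electronic reaction energy; margin 1.1 kcal/mol. That count is mostly of cycloadditions, though, and a whole class of any kind can lie outside its margin. Narrowed to this class (277 counted steps) the median correction is +5.6 kcal/mol and four in five fall between +5.1 kcal/mol and +6.2 kcal/mol; this step's own correction lies inside that range. With the class known, add 5.6 kcal/mol to a further step's electronic reaction energy to get the one with zero-point energy, with a margin of 0.6 kcal/mol, that range's farthest reach from its median; what the margin covers is the correction's spread, not the error of a reaction energy. Worked on this step, the rule by the count of molecules gives -58.1 kcal/mol; computed: -57.1 kcal/mol; 1.0 kcal/mol apart, inside the count's margin of 1.1 kcal/mol. The class's rule on this step: -62.6 kcal/mol plus 5.6 kcal/mol gives -57.0 kcal/mol, 0.1 kcal/mol from the computed -57.1 kcal/mol, inside the class's margin of 0.6 kcal/mol; of the two the class's rule lands nearer.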